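Does `C1COC([N+:2]([BH3-:3])=[CH2:7])O1>>C1COC([N:2]([BH2:3])[CH3:7])O1` amount to making H3-C7 and breaking B3-H3, and what stands on each side of it?

The step drawn here, read from left to right, is a hydride shift from boron to carbon in the Lewis adduct of a borane and an imine.

The step starts from the Lewis adduct of the borane and the imine, and the B-N bond stays; the saddle point and the path are computed here for that adduct alone, in the gas phase.

The reactant is `[BH3-:3][N+:2](=[CH2:7])C1OCCO1`. Its nitrogen N2 carries a formal positive charge and a double bond to C7, a methylene end, while its boron B3 carries a formal negative charge and three hydrogens, H3 among them. The product is `[BH2:3][N:2]([CH3:7])C1OCCO1`, a neutral molecule with no formal charge on any atom. On the product side H3-C7 is the new bond, which gives C7 three hydrogens and makes it a methyl group on N2. B3-H3 is gone, and B3 has two hydrogens. C7-N2 drops to a single bond. B3 and C7 are both joined to N2, so the atom that gives up H3 and the atom that takes it share one neighbour. The ring on N2 has five members, two of them oxygen atoms flanking the carbon that bears N2.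

The two reaction energies told here are taken between the reactant and the product, each at its lowest located minimum, as the product side's energy less the reactant side's; a single level serves throughout, B3LYP-D3(BJ)/def2-SVP in the gas phase, for geometries and harmonic frequencies too; throughout this class one molecule becomes another.

The electronic reaction energy of this step, -32.8 kcal/mol, becomes -30.8 kcal/mol with zero-point energy: the correction amounts to +2.0 kcal/mol.

Every vibration keeps some energy even at absolute zero, its zero-point energy; the number of molecules stays the same, so no free motion is traded for vibration: the correction comes from vibrations that have grown stiffer or softer.

Whatever the class, over 14,077 computed steps in which one molecule becomes another, the largest with 26 non-hydrogen atoms, the middle one of the corrections is 0.0 kcal/mol; four in five stay between -0.9 kcal/mol and +1.8 kcal/mol; for a step whose class is not counted, that gives: the electronic reaction energy as it stands, margin 1.8 kcal/mol.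

Set apart as this class, 90 counted steps show a median correction of +1.8 kcal/mol, with +1.1 kcal/mol to +2.8 kcal/mol for four in five; this step's own correction lies inside that range.

To estimate the reaction energy with zero-point energy of a further step of this class, add 1.8 kcal/mol to its electronic reaction energy and allow 1.0 kcal/mol (how far that range reaches from its median); both margins are on the correction between the two kinds of energy, neither on the level's own error.

On this step the coarser rule adds nothing: -32.8 kcal/mol against -30.8 kcal/mol computed, 2.0 kcal/mol apart, outside the coarser rule's margin of 1.8 kcal/mol.

Worked with the class's median, -32.8 kcal/mol plus 1.8 kcal/mol comes to -31.0 kcal/mol, 0.2 kcal/mol from the computed -30.8 kcal/mol, inside the class's margin of 1.0 kcal/mol; of the two the class's rule lands nearer.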